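Keep this drawing in front of you, and look for the bonds to be made and broken: `C[CH2:1][OH:7].FC(F)(F)[C:6](c1ccco1)=[O:4]>>C[CH:1]=[O:7].FC(F)(F)[C@H:6](c1ccco1)[OH:4]`. The step drawn here, read from left to right, is an uncatalysed transfer of two hydrogens from an alcohol to a carbonyl group. Which bonds have to be made? H1-C6 forms and H7-O4 forms. Which have to be broken? H1-C1 breaks and O7-H7 breaks. And between the heavy atoms? C1-O7 rises to a double bond, and C6-O4 drops to a single bond. Now, what are the two molecules on the left? The alcohol is ethanol, where C1 carries a methyl group, O7 and two hydrogens, one of them H1, and O7 carries H7. The carbonyl partner is a ketone, with O4 double-bonded to C6. What else sits on C6? You see a trifluoromethyl group and a furan ring, bonded through the ring carbon next to the ring oxygen. The furan ring has five members, one of them oxygen. And on the right? C1 ends up in acetaldehyde, with O7 as its carbonyl oxygen. C6 ends up in an alcohol, where it holds the former H1, O4 with the former H7, the trifluoromethyl group and the furan ring, four different groups, drawn in one definite configuration. The level is B3LYP-D3(BJ)/def2-SVP throughout, and the kind of energy is electronic; a solvent model enters by single points alone, on the geometries optimised in the gas phase; every barrier is taken from the separated molecules. In the gas phase this step's barrier is 18.2 kcal/mol; in a conductor-like polarizable continuum model of acetonitrile it is 20.8 kcal/mol; that makes a shift of +2.6 kcal/mol. Taking the 249 counted steps of the class together, the shifts centre on a median of +2.4 kcal/mol, with eight of ten inside +1.7 kcal/mol to +3.0 kcal/mol; this step belongs to those counted and lies within that span. If a further step of this class is in question, its barrier in the gas phase plus 2.4 kcal/mol stands for the one in the conductor-like model of acetonitrile, the margin being 0.7 kcal/mol, the farthest that the span runs from its median; such a margin leaves the continuum model's own error aside. Taking this step as the case, 18.2 kcal/mol plus 2.4 kcal/mol is 20.6 kcal/mol, beside 20.8 kcal/mol computed in the conductor-like model of acetonitrile; the gap, 0.2 kcal/mol, lies inside the margin; the barrier in the gas phase, left as it is, lies 2.6 kcal/mol from the value computed in the conductor-like model of acetonitrile. With the geometries unchanged, a better level, ωB97M-V/def2-TZVP, gives this step a gas-phase barrier of 26.4 kcal/mol.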